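The bonds to be made and broken can be read, atom label by atom label, from the reaction as drawn: `CO[C-:7]([CH:3]=[CH2:2])[N+:1]#[C:5]C>>CO[C:7]1=[CH:3][CH2:2][C:5](C)=[N:1]1`. As drawn, from left to right, this step is a 1,5-electrocyclisation of a C-vinyl nitrile ylide. One new bond appears on the product side, C5-C2, joining the methylene end of the vinyl group, C2, to the nitrile carbon, C5. No bond is gone altogether. C3-C2 drops to a single bond, and C7-C3 rises to a double bond. The carbon-nitrogen triple bond of the reactant stands as a double bond in the product. The reactant is an open-chain molecule with a negative formal charge on C7 and a positive formal charge on N1. The methoxy group sits on C7, and the methyl group sits on C5, the carbon that takes up the new bond. The product is a neutral five-membered ring of one nitrogen and four carbons. A reaction energy here is the product side's energy less the reactant side's, taken between the reactant and the product, each at its lowest located minimum; geometries, harmonic frequencies and energies are all computed at B3LYP-D3(BJ)/def2-SVP in the gas phase; throughout this class one molecule becomes another. A correction of +2.2 kcal/mol leads from this step's reaction energy of -45.8 kcal/mol in electronic energy to -43.6 kcal/mol with zero-point energy. Every vibration keeps some energy even at absolute zero, its zero-point energy; no molecule is gained or lost here, so the correction reflects stiffer or softer vibrations, not more or fewer of them. Leaving the class aside and counting all 14,077 computed steps in which one molecule becomes another, none larger than 26 non-hydrogen atoms, the median of the corrections is 0.0 kcal/mol and four in five fall between -0.9 kcal/mol and +1.8 kcal/mol; so a step of no known class is estimated by its electronic reaction energy unchanged, with 1.8 kcal/mol as the margin. In this class by itself 99 steps are counted: a median correction of +1.9 kcal/mol, with four in five from +1.6 kcal/mol to +2.1 kcal/mol; the step told here stands over that range. On a further step of the class the estimate of the reaction energy with zero-point energy is its electronic reaction energy plus 1.9 kcal/mol, give or take 0.3 kcal/mol, that range's farthest reach from its median; such a margin covers the correction alone and says nothing of how accurate either reaction energy is. Here the rule by the count of molecules leaves -45.8 kcal/mol as it stands, and the calculation gives -43.6 kcal/mol: a gap of 2.2 kcal/mol, outside that rule's margin of 1.8 kcal/mol. The class's rule yields -45.8 kcal/mol plus 1.9 kcal/mol, that is -43.9 kcal/mol, and leaves 0.3 kcal/mol to the computed -43.6 kcal/mol: inside the class's margin of 0.3 kcal/mol; the nearer estimate is the class's; since the class's margin is the longer side of the class's range, a step beyond the end nearer the median can still lie inside that margin. This step's electronic reaction energy is better taken from ωB97M-V/def2-TZVP, which on the same geometries gives -54.4 kcal/mol.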